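The question is how high the barrier of the step `Fc1cc(F)cc([C:8]([CH:5]=[C:4]=[O:10])=[O:1])c1.C[C:2]#[CH:3]>>C[c:2]1[c:4](=[O:10])[cH:5][c:8](-c2cc(F)cc(F)c2)[o:1][cH:3]1` stands at several levels of theory on one set of optimised structures.

Two bonds have to be made, O1-C3 and C4-C2, and no bond has to be broken outright. Inside the ketene part, O1-C8 drops to a single bond, C5-C4 drops to a single bond and C8-C5 rises to a double bond. The triple bond C3-C2 of the alkyne ends as a double bond of the product. A ring of six atoms closes: O1, C3, C2, C4, C5 and C8. C2 keeps the methyl group, C8 keeps the aryl group with its two fluorines, and O10 stays on C4 as the carbonyl oxygen of the ring. As drawn, from left to right, this step is a [4+2] cycloaddition of an alpha-oxoketene with an alkyne to a 4H-pyran-4-one.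

The saddle point and the minima on both sides were optimised at B3LYP-D3(BJ)/def2-SVP, and every other level is a single point on those structures. The level is B3LYP-D3(BJ)/def2-SVP in the gas phase and the energies are given in electronic energy, unless something else is named; a barrier is counted from the separated molecules. What does each of the other levels do to the barrier, and how high is the barrier at each of them?

The shifts come one level at a time. For the first of the other levels, set against B3LYP-D3(BJ)/def2-SVP, B3LYP/def2-SVP//B3LYP-D3(BJ)/def2-SVP raises the barrier, counted from the separated molecules, by 5.8 kcal/mol, both in electronic energy in the gas phase. The next two levels share a functional and differ in basis set. With the first of this pair, set against B3LYP-D3(BJ)/def2-SVP, M06-2X/6-31G(d)//B3LYP-D3(BJ)/def2-SVP raises the barrier, counted from the separated molecules, by 4.9 kcal/mol, both in electronic energy in the gas phase. With the second, set against B3LYP-D3(BJ)/def2-SVP, M06-2X/6-311+G(d,p)//B3LYP-D3(BJ)/def2-SVP raises the barrier, counted from the separated molecules, by 8.0 kcal/mol, both in electronic energy in the gas phase. The remaining level has a functional and a basis set of its own, and here set against B3LYP-D3(BJ)/def2-SVP, PBE0-D3(BJ)/def2-TZVP//B3LYP-D3(BJ)/def2-SVP raises the barrier, counted from the separated molecules, by 2.6 kcal/mol, both in electronic energy in the gas phase.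

Now the barriers, in the same order. The starting point is a 16.1 kcal/mol barrier in electronic energy above the separated molecules at B3LYP-D3(BJ)/def2-SVP in the gas phase. The first single point gives a 21.9 kcal/mol barrier in electronic energy above the separated molecules at B3LYP/def2-SVP//B3LYP-D3(BJ)/def2-SVP in the gas phase. The next one yields a 21.0 kcal/mol barrier in electronic energy above the separated molecules at M06-2X/6-31G(d)//B3LYP-D3(BJ)/def2-SVP in the gas phase. Its partner in the pair gives a 24.1 kcal/mol barrier in electronic energy above the separated molecules at M06-2X/6-311+G(d,p)//B3LYP-D3(BJ)/def2-SVP in the gas phase. The remaining single point yields an 18.7 kcal/mol barrier in electronic energy above the separated molecules at PBE0-D3(BJ)/def2-TZVP//B3LYP-D3(BJ)/def2-SVP in the gas phase.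

What separates the two sides of the equation? The starting point here is a reaction energy in electronic energy between the separate, relaxed molecules of the two sides at B3LYP-D3(BJ)/def2-SVP in the gas phase that comes to -62.7 kcal/mol. The first single point gives a reaction energy in electronic energy between the separate, relaxed molecules of the two sides at B3LYP/def2-SVP//B3LYP-D3(BJ)/def2-SVP in the gas phase that comes to -56.6 kcal/mol. The next one yields a reaction energy in electronic energy between the separate, relaxed molecules of the two sides at M06-2X/6-31G(d)//B3LYP-D3(BJ)/def2-SVP in the gas phase that comes to -63.3 kcal/mol. Its partner gives a reaction energy in electronic energy between the separate, relaxed molecules of the two sides at M06-2X/6-311+G(d,p)//B3LYP-D3(BJ)/def2-SVP in the gas phase that comes to -55.7 kcal/mol. The remaining single point yields a reaction energy in electronic energy between the separate, relaxed molecules of the two sides at PBE0-D3(BJ)/def2-TZVP//B3LYP-D3(BJ)/def2-SVP in the gas phase that comes to -63.7 kcal/mol.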